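`CCC(=O)[C:2]1=[CH:1][O:3][C:8]1(C)C>>CCC(=O)[C:2]([CH:1]=[O:3])=[C:8](C)C`

`C[C:8]1(C)[O:3][CH:1]=[C:2]1c1ncco1>>C[C:8](C)=[C:2](c1ncco1)[CH:1]=[O:3]`

Each of the two reactions drawn here, read from left to right, is a four-electron ring opening of a 2H-oxete.

Both reactions start from the same four-membered ring of C1, C2, C8 and O3, and the two reactants differ in one group alone. C1 bears a hydrogen and stands double-bonded to C2, O3 joins C1 to C8, and C8 bears two methyl groups and closes the ring to C2. In each reaction O3-C8 breaks, and no two atoms that stand apart in the reactant become bonded. C1-C2 drops to a single bond, O3-C1 rises to a double bond and C2-C8 rises to a double bond. The group that differs sits on C2, a ring atom whose bonds to C1 and C8 both change and which is directly bonded to C8, one end of the breaking bond. The propanoyl member has a propanoyl group there, bound through its carbonyl carbon. The oxazol-2-yl member has a five-membered oxazole ring there, bound through the ring carbon between its nitrogen and its oxygen. In each product the four-membered ring is gone: C1 and O3 form an aldehyde group on C2, and C2 is double-bonded to C8, which keeps its two methyl groups.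

Either member's barrier starts from the reactant at its lowest located minimum; the barriers are given in electronic energy, all of them at B3LYP-D3(BJ)/def2-SVP; the energies in both media rest on the geometries optimised in the gas phase; two barriers that lie 1.0 kcal/mol or less apart count as too close to call.

For the propanoyl member the barrier in the gas phase is 19.7 kcal/mol, for the oxazol-2-yl member it is 22.4 kcal/mol: the propanoyl member has the lower barrier, by 2.7 kcal/mol.

The barriers in a conductor-like polarizable continuum model of toluene are 18.7 kcal/mol for the propanoyl member and 21.5 kcal/mol for the oxazol-2-yl member; the propanoyl member's is the lower by 2.8 kcal/mol.

The propanoyl member's barrier moves by -1.0 kcal/mol from the gas phase to the conductor-like model of toluene, the oxazol-2-yl member's by -0.9 kcal/mol; the oxazol-2-yl member's barrier less the propanoyl member's makes a gap of +2.7 kcal/mol before the change and of +2.8 kcal/mol after, a move of 0.1 kcal/mol.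

Taking the counted pairs of the class together, 368 pairs of 264 reactions, 1.0 kcal/mol is the median size of a barrier's move and 0.2 kcal/mol that of a gap's; eight of ten gaps move by 0.5 kcal/mol or less; where the gap is called in the gas phase, in 296 pairs, the order holds in the conductor-like model of toluene in 289, turns in none and is too close to call in 7; the count takes in this pair too.

Should a further pair of this class come up, carry the gap over from the gas phase to the conductor-like model of toluene unchanged and allow 0.5 kcal/mol, which covers eight cases of ten; a barrier by itself moves by 1.0 kcal/mol in the median, at least twice as far as a gap (0.2 kcal/mol); these numbers leave aside how near the continuum model comes to the truth.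

With 0.1 kcal/mol, the move of this pair's gap lies within the allowance of 0.5 kcal/mol; and the order stands: the lower barrier is the propanoyl member's in the gas phase and in the conductor-like model of toluene.

How often such an estimate holds was counted on some computed cases of the class; for further cases it may hold less often.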